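We start at the reactant end of the path and write the whole step on the board: `N#CC[C:4](CC#N)=[CH:3][CH2:5][N:9]=[N+:7]=[N-:2]>>N#CC[C:4](CC#N)([CH:3]=[CH2:5])[N:2]=[N+:7]=[N-:9]`.

The step drawn here, read from left to right, is a [3,3]-sigmatropic shift of an allylic azide (Winstein rearrangement).

Let us take the left side slowly and go round the atoms by their labels. C4 carries two cyanomethyl groups and is double-bonded to C3. C3 is bonded to the methylene carbon C5, and C5 carries the azide through N9. N9 is joined to the central nitrogen N7, and N7 to the terminal nitrogen N2. So N2 and C4 stand at the two ends of the open chain N2, N7, N9, C5, C3, C4.

Now the right side. N2 is bonded to C4, which holds the azide and both cyanomethyl groups, and C3 and C5 make up a terminal vinyl group. The nitrogen bonded to carbon is N9 on the left and N2 on the right, with N7 in the centre on both sides. Reading the two drawings against each other, we see one bond form, N2-C4, and one break, N9-C5. C3-C4 drops to a single bond, and C5-C3 rises to a double bond. The cyanomethyl groups are drawn alike on both sides.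

Two conventions go on the board next to the drawing. Barriers are counted from the minimum at the reactant end of the path; unless something else is named they are given in electronic energy, in the gas phase, at B3LYP-D3(BJ)/def2-SVP. The bond orders are of Wiberg's kind, in the IAO basis.

We put a finger on N2 and C4, and on N9 and C5: how far apart does each pair stand near the reactant end? In the calculation, at 1% of the stretch of the path in which the bonds change the electronic energy at B3LYP-D3(BJ)/def2-SVP in the gas phase is 10.3 kcal/mol above the minimum at the reactant end of the path, with N2-C4 at 2.65 Å (bond order 0.03), N9-C5 at 1.54 Å (0.88).

How high is the pass that carries the azide from C5 over to C4? For this shift the calculation gives a barrier in electronic energy above the minimum at the reactant end of the path at B3LYP-D3(BJ)/def2-SVP in the gas phase that comes to 24.8 kcal/mol. Beside it stands a barrier in electronic energy above the minimum at the reactant end of the path at ωB97M-V/def2-TZVP//B3LYP-D3(BJ)/def2-SVP in the gas phase that comes to 27.4 kcal/mol.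

Where does the transition state lie along the changes in N2-C4 and N9-C5? The transition state comes at 48% of the stretch of the path in which the bonds change. Judged by how far the bond changes have come at the transition state, 48% on average (under 40% early, over 60% late), the transition state is central; the per cent of the stretch says where it lies on the way, which is another measure. The path runs in one stage.

We go back to our two pairs, N2 with C4 and N9 with C5: what do their distances and bond orders read at the middle of the stretch? The calculation has it that at 50% of the stretch of the path in which the bonds change the electronic energy at B3LYP-D3(BJ)/def2-SVP in the gas phase is 24.8 kcal/mol above the minimum at the reactant end of the path, with N2-C4 at 2.11 Å (bond order 0.34), N9-C5 at 2.10 Å (0.36).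

By the calculation, at 50% of that stretch the path is not yet at its end: the energy there lies 25.2 kcal/mol above the minimum at the product end of the path. For the step as drawn, we write down a reaction energy of -0.4 kcal/mol in electronic energy between the minima at the two ends of the path at B3LYP-D3(BJ)/def2-SVP in the gas phase.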